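The forecaster thought of one thing on seeing the structures: a hydrogen hopping between neighbouring ring carbons. I start there too. The reactant is `C[c:7]1[cH:3][nH:1]c(N)[cH:4]1`, a five-membered ring with an amino group, a methyl group and a ring nitrogen N1. With labels the step is `C[c:7]1[cH:4]c(N)[nH:1][cH:3]1>>C[C@@H:7]1[C-:4]=C(N)[NH:1][CH+:3]1`.

I read off the bonds. C4-H4 breaks. C7-H4 forms. C7 carries the methyl group, and in the product it holds four single bonds. C4, C7 and H4 make a ring of three atoms at the saddle point. The product is drawn with a negative formal charge on C4 and a positive one on C3.

Now the forecast. The forecaster reasoned that H4 would have to pass over the bond between C4 and C7 while held by both carbons. It reasoned that one electron pair shared between two carbons should make such a shift costly. The forecaster argued that the saturated C7 would break the cyclic conjugation of the ring. It expected the separated charges to add to the cost. The forecaster judged that the amino group and N1 could offset only a part of this. It concluded that the product should lie high above the reactant, and that the transition state should therefore look like the product. On the geometry, it expected the forming bond to be the shorter of the two, with both stretched beyond a normal bond from carbon to hydrogen. For the barrier it expected the cost of the shift and the cost of the broken conjugation to stack.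

I go to the geometry of the calculation. It starts with C4-H4 at 1.09 Å at the reactant end of the path. The saddle point shows 1.18 Å for C7-H4 and 1.54 Å for C4-H4 at the transition state. The path ends with C7-H4 at 1.12 Å at the product end of the path. The calculation finds a single imaginary frequency of 663i cm-1 there, and of the stretching of the two forming and breaking bonds in the imaginary mode, C4-H4 makes up 92%.

How far have the bonds changed? A word on the measures: the bond orders are of Wiberg's kind, in the IAO basis and the charges are IAO charges, at B3LYP-D3(BJ)/def2-SVP. The calculation gives a bond order of 0.63 for C7-H4 at the transition state and a bond order of 0.23 for C4-H4. By this count the two forming and breaking bonds have made 76% of their change in bond order on average. The ring responds as well, with a bond order of 1.21 for C7-C3 and a bond order of 1.37 for C3-N1. On the course of the path, the path runs in one stage.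

What of the charges? The calculation puts -0.26 e on C4 at the reactant end of the path and 0.13 e on H4. At the saddle point it puts -0.43 e on C4 at the transition state and 0.25 e on H4.

Now I need energies. The convention: energies are given in electronic energy at ωB97M-V/def2-TZVP//B3LYP-D3(BJ)/def2-SVP in the gas phase, unless something else is named, and a barrier is counted from the minimum at the reactant end of the path. The calculation gives a reaction energy of 75.1 kcal/mol in electronic energy between the minima at the two ends of the path at ωB97M-V/def2-TZVP//B3LYP-D3(BJ)/def2-SVP in the gas phase. For the climb, the same saddle point gives a barrier in electronic energy above the minimum at the reactant end of the path in the gas phase of 81.9 kcal/mol at B3LYP-D3(BJ)/def2-SVP, 81.3 kcal/mol at M06-2X/def2-TZVP and 80.1 kcal/mol at ωB97M-V/def2-TZVP.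

Now the verdicts, one at a time. On the position of the saddle point: the blind forecast that the transition state would be late holds: the saddle point is late. On the forming bond: the blind forecast of 1.30 Å for C7-H4 at the transition state came out 0.12 Å too long, which counts as a hit. On the breaking bond: the forecast of 1.42 Å for C4-H4 came out 0.12 Å too short, which counts as a hit. On the height: the blind forecast of 74.0 kcal/mol for the barrier in electronic energy above the minimum at the reactant end of the path at ωB97M-V/def2-TZVP//B3LYP-D3(BJ)/def2-SVP in the gas phase came out 6.1 kcal/mol too low.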